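`C/[C:5](C1OCCO1)=[S+:7]\[O-:1].FC(F)(F)[C:9]#[CH:3]>>C[C@@:5]1(C2OCCO2)[S:7][O:1][C:9](C(F)(F)F)=[CH:3]1`

`C/[C:5](c1cccc(Cl)c1)=[S+:7]\[O-:1].FC(F)(F)[C:9]#[CH:3]>>C[C@:5]1(c2cccc(Cl)c2)[S:7][O:1][C:9](C(F)(F)F)=[CH:3]1`

The two reactions shown share their class: either one, taken from left to right as drawn, is a 1,3-dipolar cycloaddition of a sulfine (a thiocarbonyl oxide) to an alkyne.

The two reactions differ in one group, the one on C5: the 1,3-dioxolan-2-yl member carries a 1,3-dioxolan-2-yl group there, and the 3-chlorophenyl member carries a 3-chlorophenyl group. The left-hand side of each holds two molecules. In the sulfine, C5 bears a methyl group and the varied group and is double-bonded to S7, which is formally positive and bonded to the formally negative O1. In the alkyne, C3 bears a hydrogen atom and C9 a trifluoromethyl group. The right-hand side of each holds one molecule, uncharged at every atom, with a five-membered ring of C5, S7, O1, C9 and C3. Two bonds are new there: C5-C3 and O1-C9. C5-S7 drops to a single bond, and the triple bond C3-C9 of the left-hand side is a double bond on the right-hand side. No pair of bonded atoms is parted outright. The varied group stands directly on C5, an atom whose bonds change, on both sides of each reaction. On the right-hand side its attached atom lies two bonds from S7 and C3 and three bonds from O1 and C9. In the 1,3-dioxolan-2-yl member that attached atom is the ring carbon between the two oxygen atoms of a saturated five-membered ring. In the 3-chlorophenyl member it is a carbon of a benzene ring, with chlorine meta to it.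

Reactants and products keep their gas-phase structures, and the solvent model is applied to these in a single-point calculation; only the medium changes; the reaction energies stay electronic and at B3LYP-D3(BJ)/def2-SVP; lower means further towards the negative; at 1.0 kcal/mol or less apart, two reaction energies are too close to call; both reaction energies are defined alike: the difference between the separate, relaxed molecules of the two sides, with the left-hand side subtracted.

Taken in the gas phase, the reaction energy is -68.2 kcal/mol in the 1,3-dioxolan-2-yl member's case and -61.0 kcal/mol in the 3-chlorophenyl member's; the two differ by 7.2 kcal/mol, with the 1,3-dioxolan-2-yl member the lower.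

In a conductor-like polarizable continuum model of acetonitrile the reaction energy of the 1,3-dioxolan-2-yl member is -63.8 kcal/mol and that of the 3-chlorophenyl member -57.0 kcal/mol: a difference of 6.8 kcal/mol, and the 1,3-dioxolan-2-yl member lies lower.

The difference, the 3-chlorophenyl member's reaction energy less the 1,3-dioxolan-2-yl member's, is what a formal exchange would cost or give: the 3-chlorophenyl member's reaction forwards together with the 1,3-dioxolan-2-yl member's backwards.

From the gas phase to the conductor-like model of acetonitrile, +4.4 kcal/mol is the shift of the 1,3-dioxolan-2-yl member's reaction energy and +4.0 kcal/mol that of the 3-chlorophenyl member's; the difference reads +7.2 kcal/mol in the gas phase and +6.8 kcal/mol in the conductor-like model of acetonitrile and so changes by 0.4 kcal/mol.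

Within the class (566 counted pairs from 461 reactions), the median sizes are 4.7 kcal/mol for the shift of a reaction energy and 0.5 kcal/mol for the change of a difference; in eight pairs out of ten the change stays at 1.0 kcal/mol or less; of 435 pairs with a lower member in the gas phase, that member is still the lower in the conductor-like model of acetonitrile in 411, the other one in 1, and the call is too close in 23; this pair is part of that count.

For a pair of the class that was not counted, the difference in the gas phase serves as the estimate in the conductor-like model of acetonitrile, to within 1.0 kcal/mol eight times out of ten; in 411 of the 435 ranked pairs the lower member stays the same; for a single reaction energy the median shift is 4.7 kcal/mol, two times the difference's 0.5 kcal/mol or more; agreement between the two settings is counted; the accuracy of the continuum model is a separate matter.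

This pair's own difference changes by 0.4 kcal/mol between the two settings, within the rule's 1.0 kcal/mol; in the gas phase as in the conductor-like model of acetonitrile, the lower reaction energy belongs to the 1,3-dioxolan-2-yl member.

How often such an estimate holds was counted on some computed cases of the class; for further cases it may hold less often.

Oxidised sulfur needs a larger basis than def2-SVP. With the geometries unchanged, a better level, ωB97M-V/def2-TZVP, gives gas-phase reaction energies of -56.9 kcal/mol for the 1,3-dioxolan-2-yl member and -52.0 kcal/mol for the 3-chlorophenyl member.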